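`FC(F)(F)[C:7]#[N+:5][O-:2].C[C:6](C(F)(F)F)=[O:4]`

The carbon C7 of `[O-:2][N+:5]#[C:7]C(F)(F)F` carries a trifluoromethyl group and is joined by a triple bond to N5, which bears the formal positive charge; O2, bonded to N5, bears the formal negative charge. In `C[C:6](=[O:4])C(F)(F)F` the carbonyl carbon C6 carries a methyl group and a second trifluoromethyl group, and O4 is the carbonyl oxygen. Each of the two carbons that receive a new bond, C7 and C6, thus carries a trifluoromethyl group. None of the atoms C7, N5, O2, C6 and O4 bears a hydrogen. The reaction as drawn is `FC(F)(F)[C:7]#[N+:5][O-:2].C[C:6](C(F)(F)F)=[O:4]>>C[C@:6]1(C(F)(F)F)[O:2][N:5]=[C:7](C(F)(F)F)[O:4]1`. As drawn, from left to right, this step is a 1,3-dipolar cycloaddition of a nitrile oxide to a carbonyl group. Two bonds form, C7-O4 and O2-C6. The ring of the drawn product has five members: O2 is bonded to C6 and N5, O4 to C6 and C7, and N5 to C7. O4-C6 drops to a single bond. C7-N5 is drawn triple on the left and double on the right, and O2-N5 is drawn single on both sides. In the drawn product C6 carries four different substituents: the methyl group, the trifluoromethyl group, O2 and O4. C7 keeps its trifluoromethyl group and stands in the ring with a double bond to N5.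

The drawing leaves three things open: the place of the transition state on the path, the height of the barrier, and the extent of the bond changes at that point. The level is B3LYP-D3(BJ)/def2-SVP in the gas phase and the energies are given in electronic energy, unless something else is named; a barrier is counted from the complex of the two partners. In what follows, by bond order is meant the Wiberg bond order in the IAO basis, by charge the IAO charge. Along the path the atom pairs to watch are C7 with O4 and O2 with C6: at 26% of the stretch of the path in which the bonds change the electronic energy at B3LYP-D3(BJ)/def2-SVP in the gas phase is 15.3 kcal/mol above the complex of the two partners, with C7-O4 at 2.11 Å (bond order 0.16), O2-C6 at 2.29 Å (0.16). Where does the transition state lie? The transition state lies at 40% of the stretch of the path in which the bonds change. How high is that point? In the calculation the climb comes out as a 17.3 kcal/mol barrier in electronic energy above the complex of the two partners at B3LYP-D3(BJ)/def2-SVP in the gas phase, beside a 17.6 kcal/mol barrier in electronic energy above the complex of the two partners at ωB97M-V/def2-TZVP//B3LYP-D3(BJ)/def2-SVP in the gas phase. How far have the bond changes come at the transition state? Judged by how far the bond changes have come at the transition state, 29% on average (under 40% early, over 60% late), the transition state is early; the per cent of the stretch says where it lies on the way, which is another measure. For the two new bonds, at the transition state, C7-O4 and O2-C6 are about equally far along. As for the profile, the path runs in one stage. Past the transition state, attention returns to O4 and O2: at 76% of the stretch of the path in which the bonds change the electronic energy at B3LYP-D3(BJ)/def2-SVP in the gas phase is 3.5 kcal/mol below the complex of the two partners, with C7-O4 at 1.53 Å (bond order 0.86), O2-C6 at 1.83 Å (0.66). At 76% of that stretch the path is not yet at its end: the energy there lies 25.9 kcal/mol above the minimum at the product end of the path. The step has a reaction energy in electronic energy between the minima at the two ends of the path at B3LYP-D3(BJ)/def2-SVP in the gas phase that comes to -29.4 kcal/mol. This step's reaction energy is better taken from ωB97M-V/def2-TZVP, which on the same geometries gives -39.1 kcal/mol.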